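I start with what the forecaster could see: the two drawn molecules, the product, the list of bonds that change, and the question. It could see no energy, no length, no charge. I put myself in the same seat for a moment.

The reaction is `CC[CH:9]=[C:6]=O.CCO[CH:8]=[CH2:2]>>CCO[C@H:8]1[C:6](=O)[C@H:9](CC)[CH2:2]1`. Partner A is `CC[CH:9]=[C:6]=O`, which bears C6 and C9, and partner B is `[CH2:2]=[CH:8]OCC`, which bears C2 and C8. The product is a ring of four carbon atoms with a carbonyl group in it. Two bonds form. C9-C2 is a new bond, and C6-C8 is a new bond. C8 carries the ethoxy group. C9 carries an ethyl group. C2 is a methylene end. That is all the drawing tells me.

Now the forecaster's reasoning. The forecaster pictured C6 as the most electrophilic carbon of its molecule. It reasoned that the ethoxy group would push electron density toward C2, and that C2 should be the nucleophilic end of the alkene. The forecaster judged the pairing mismatched, since the best donor carbon would not meet the best acceptor carbon. It expected positive charge to build on a carbon that the ethoxy group could not support. From this the forecaster inferred a barrier raised above that of the other pairing. It thought the ethyl group on C9 would add some further resistance. The forecaster argued that the drive to open with one bond should be weakened, so the two new bonds should differ less than they otherwise would. It still expected C6-C8 to be the shorter contact and C9-C2 the longer one. In overall progress, the forecaster pictured a saddle point midway between the two sides.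

I leave that seat and go to the optimised saddle point. I commit to the geometry before anything else. I take the bond at the methylene end. The optimised structure has C9-C2 measuring 2.50 Å at the transition state. The forecast of 2.35 Å for C9-C2 was 0.15 Å too short, which counts as a hit. Next the bond at the carbonyl carbon. Here I find C6-C8 measuring 1.74 Å. On this contact, the forecast of 2.05 Å for C6-C8 was 0.31 Å too long. For reference, the ring ends with C9-C2 measuring 1.56 Å at the product end of the path and C6-C8 measuring 1.55 Å.

Lengths are one view. How far has each bond come by its bond order? A convention is needed for that: the charges are IAO charges and the bond orders are of Wiberg's kind, in the IAO basis, at B3LYP-D3(BJ)/def2-SVP. With it, C9-C2 has made 32% of its change in bond order at the transition state, and C6-C8 has made 65% of its change in bond order. The motion at the saddle point is a single imaginary frequency of 359i cm-1. Within that mode, of the stretching of the two forming bonds in the imaginary mode, C6-C8 makes up 82%. As for the course of events, along the path the bonds change in one stage. I also want to know where electrons go between the two molecules. In the calculation, partner A has taken up 0.21 e of charge at the transition state.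

What about the two bonds as a pair? I note that on average the two forming bonds stand at 49% of their change in bond order at the transition state. Where the saddle point lies between the two sides: the blind forecast that the transition state would be central holds: this is a central transition state.

Now the energy. Another convention is due: barriers are counted from the separated molecules; unless something else is named they are given in electronic energy, in the gas phase, at ωB97M-V/def2-TZVP//B3LYP-D3(BJ)/def2-SVP. I ask what the climb is made of. In the decomposition, the 31.8 kcal/mol of electronic energy to distort partner A, the 13.6 kcal/mol of electronic energy to distort partner B and the electronic interaction energy of -21.4 kcal/mol between them add up to the barrier of 24.0 kcal/mol in electronic energy above the separated molecules at B3LYP-D3(BJ)/def2-SVP in the gas phase. That is the level of the geometry. How does the height depend on the method? I keep the geometries fixed and change only the method: with the saddle point and the minima on both sides kept as optimised at B3LYP-D3(BJ)/def2-SVP, the barrier in electronic energy above the separated molecules in the gas phase comes to 24.0 kcal/mol at B3LYP-D3(BJ)/def2-SVP, 27.6 kcal/mol at B3LYP-D3(BJ)/def2-TZVP, 25.5 kcal/mol at M06-2X/6-31G(d), 29.0 kcal/mol at ωB97X-D/def2-TZVP and 28.8 kcal/mol at ωB97M-V/def2-TZVP. The end of the reaction comes with a reaction energy in electronic energy between the separate, relaxed molecules of the two sides at ωB97M-V/def2-TZVP//B3LYP-D3(BJ)/def2-SVP in the gas phase that comes to -22.5 kcal/mol. I return to the height that the question was about. The climb comes out as a barrier of 28.8 kcal/mol in electronic energy above the separated molecules at ωB97M-V/def2-TZVP//B3LYP-D3(BJ)/def2-SVP in the gas phase. The blind forecast of 27.0 kcal/mol for the barrier in electronic energy above the separated molecules at ωB97M-V/def2-TZVP//B3LYP-D3(BJ)/def2-SVP in the gas phase was 1.8 kcal/mol too low, which counts as a hit.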